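A dimethylamine oxide group sits on one carbon of a four-membered carbon ring, and the adjacent ring methylene is bonded to a carbon with two cyano groups: `C[N+:2](C)([O-:9])[CH:7]1CC(C#N)(C#N)[CH2:5]1>>C[N:2](C)[OH:9].N#CC1(C#N)C[CH:7]=[CH:5]1`. The step drawn here, read from left to right, is a Cope elimination. In the reactant, N2 bears two methyl groups, O9 and the ring carbon C7; N2 carries the formal positive charge and O9 the formal negative charge. C7 bears one hydrogen and is bonded to C5 and to an unlabelled ring methylene. C5 is also a methylene carbon: one of its two hydrogens is H5, and its remaining ring neighbour is the carbon with the two cyano groups. O9 and H5 are linked through N2, C7 and C5. Three drawn bonds change: H5-O9 forms, while H5-C5 and C7-N2 break. C5-C7 rises to a double bond. The step gives two molecules. One is the hydroxylamine `C[N:2](C)[OH:9]`, where O9 now bears the former H5 and N2 is neutral. The other is the cyclobutene `N#CC1(C#N)[CH:5]=[CH:7]C1`, where C5 and C7 each bear one hydrogen on the new double bond. In this class one molecule passes through the saddle point; level, geometries and harmonic frequencies: B3LYP-D3(BJ)/def2-SVP; an ideal gas, 298.15 K, 1 atm; barriers count from the reactant at its lowest located minimum. A Gibbs free energy of activation adds to the electronic barrier the changes in zero-point energy, thermal enthalpy and, times minus the temperature, entropy. This step's barrier: 22.7 kcal/mol in electronic energy, 17.9 kcal/mol in free energy; the correction is -4.8 kcal/mol. The entropy term alone comes to -0.7 kcal/mol: a single molecule keeps its translation and nearly all its rotation on the way to the saddle point. Among 86 steps of this class the correction runs from -5.5 kcal/mol to -3.5 kcal/mol in four cases of five, with -4.5 kcal/mol as its median; the step told here lies inside that range. A margin of 1.0 kcal/mol around the electronic barrier less 4.5 kcal/mol took in at least four in five of these steps: keep it for a further step. Here: 22.7 kcal/mol less 4.5 kcal/mol leaves 18.2 kcal/mol, against 17.9 kcal/mol computed: 0.3 kcal/mol apart, inside the margin.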